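`CC(=O)OCS[C:6]([O:3][CH2:1][CH:8]=[CH2:5])=[S:2]`

S2-C5 forms. O3-C1 breaks. The step as drawn is `CC(=O)OCS[C:6]([O:3][CH2:1][CH:8]=[CH2:5])=[S:2]>>CC(=O)OCS[C:6](=[O:3])[S:2][CH2:5][CH:8]=[CH2:1]`. As drawn, from left to right, this step is a [3,3] rearrangement of an O-allylic thiono compound to the S-allylic thiolo compound, drawn as one step.

Reading the labels of the reactant, C6 is bonded to three heteroatoms: to O3 by a single bond, to S2 by a double bond, and to a second sulfur by a single bond. That second sulfur carries a methylene group, and this methylene group carries an acetate. On O3 sits the allyl chain C1, C8, C5: C1 is the methylene carbon bound to oxygen, C8 is the inner carbon, and C5 is the terminal alkene carbon, joined to C8 by a double bond. In the product the same three carbons hang from S2 the other way round: C5 is the methylene carbon bound to sulfur, and C1 is the terminal alkene carbon. C1 and C5 are the two ends of the allyl chain, and C8 stays bonded to both. S2 and O3 stay bonded to C6 on both sides of the arrow. As drawn, C6-O3 rises to a double bond and S2-C6 drops to a single bond, while C1-C8 rises to a double bond and C8-C5 drops to a single bond. At the transition state the atoms S2, C6, O3, C1, C8 and C5 form a ring of six atoms, a boat. The acetate side chain on the second sulfur lies outside that ring.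

By bond order is meant the Wiberg bond order in the IAO basis, by charge the IAO charge. Energies are given in electronic energy at B3LYP-D3(BJ)/def2-SVP in the gas phase and a barrier is counted from the minimum at the reactant end of the path, unless something else is named.

The path is followed through the atoms S2 and C5 on one side, O3 and C1 on the other: the point at 4% of the stretch of the path in which the bonds change has an electronic energy at B3LYP-D3(BJ)/def2-SVP in the gas phase of 13.6 kcal/mol above the minimum at the reactant end of the path, with 2.87 Å for S2-C5 (bond order 0.05), 1.52 Å for O3-C1 (0.81). How high does the climb go? The calculation gives a 22.5 kcal/mol barrier at B3LYP-D3(BJ)/def2-SVP in the gas phase, in electronic energy, above the minimum at the reactant end of the path. Beside it stands a 28.0 kcal/mol barrier at ωB97M-V/def2-TZVP//B3LYP-D3(BJ)/def2-SVP in the gas phase, in electronic energy, above the minimum at the reactant end of the path. Where does the transition state lie? 34% of the stretch of the path in which the bonds change lies before the transition state. Early or late is judged here by the bond orders: on average the two forming and breaking bonds have come 40% of their way at the transition state (early under 40%, late over 60%), which makes it central; the place on the way, in per cent of the stretch, is a second measure. And do the bonds change together or one after the other? Along the path S2-C5 lags behind O3-C1. O3-C1 is half changed at 32% of the stretch of the path in which the bonds change, and S2-C5 is half changed at 53% of that stretch. The path runs in one stage.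

The bond to look at next is S2-C5, with O3-C1 beside it: the point at 52% of the stretch of the path in which the bonds change has an electronic energy at B3LYP-D3(BJ)/def2-SVP in the gas phase of 19.7 kcal/mol above the minimum at the reactant end of the path, with 2.51 Å for S2-C5 (bond order 0.47), 2.14 Å for O3-C1 (0.18). The path goes on beyond the point at 52% of that stretch: the energy there is still 31.4 kcal/mol above the minimum at the product end of the path. The reaction has a -11.7 kcal/mol reaction energy at B3LYP-D3(BJ)/def2-SVP in the gas phase, in electronic energy, between the minima at the two ends of the path.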